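`[OH+]=C([C:5](C(F)(F)F)=[CH2:9])/[CH:8]=[CH:4]/C(F)(F)F`

Let's start with what is on the board. One unlabelled carbon carries an oxygen that bears a hydrogen and the formal positive charge, and two arms leave that carbon. On one arm, C5 bears a trifluoromethyl group and is doubly bonded to the methylene end C9. On the other arm, C8 carries a hydrogen and is doubly bonded to C4, and C4 bears the second trifluoromethyl group. We write the step out as `[OH+]=C([C:5](C(F)(F)F)=[CH2:9])/[CH:8]=[CH:4]/C(F)(F)F>>OC1=[CH:8][C@H:4](C(F)(F)F)[CH2:9][C+:5]1C(F)(F)F`. The step drawn here, read from left to right, is a Nazarov cyclisation.

Comparing the two sides, we see that C9-C4 is the new bond. C9-C5 drops to a single bond. C8-C4 drops to a single bond as well, and the bond between C8 and the oxygen-bearing carbon rises to a double bond. The product holds a five-membered ring, with a neutral hydroxyl group on it and the formal positive charge on the ring carbon that bears a trifluoromethyl group.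

What does it cost to reach the saddle point between these two structures? And when we say "the barrier", which number do we mean? One saddle point can carry several numbers, all correct, so we fix our terms. What follows is electronic energy at ωB97M-V/def2-TZVP on geometries from B3LYP-D3(BJ)/def2-SVP in the gas phase wherever nothing else is named, with each barrier counted from the reactant at its lowest located minimum. Our reference number for the climb is a 22.9 kcal/mol barrier in electronic energy above the reactant at its lowest located minimum at ωB97M-V/def2-TZVP//B3LYP-D3(BJ)/def2-SVP in the gas phase.

Now we hold the geometries fixed and change only the way the energy is evaluated. How far does the number move? The barrier in electronic energy above the reactant at its lowest located minimum in the gas phase, always with the saddle point and the minima on both sides as optimised at B3LYP-D3(BJ)/def2-SVP, comes to 24.4 kcal/mol at B3LYP-D3(BJ)/def2-SVP, 25.8 kcal/mol at B3LYP/6-31G(d), 23.6 kcal/mol at B3LYP-D3(BJ)/def2-TZVP, 20.3 kcal/mol at PBE0-D3(BJ)/def2-TZVP and 22.9 kcal/mol at ωB97M-V/def2-TZVP. We write the shifts one under another, each against the level that supplied the geometries. Going from B3LYP-D3(BJ)/def2-SVP to B3LYP/6-31G(d)//B3LYP-D3(BJ)/def2-SVP, in electronic energy in the gas phase, raises the barrier, counted from the reactant at its lowest located minimum, by 1.4 kcal/mol. Next, going from B3LYP-D3(BJ)/def2-SVP to B3LYP-D3(BJ)/def2-TZVP//B3LYP-D3(BJ)/def2-SVP, in electronic energy in the gas phase, moves the barrier, counted from the reactant at its lowest located minimum, by 0.8 kcal/mol, which counts as about the same. Then, going from B3LYP-D3(BJ)/def2-SVP to PBE0-D3(BJ)/def2-TZVP//B3LYP-D3(BJ)/def2-SVP, in electronic energy in the gas phase, lowers the barrier, counted from the reactant at its lowest located minimum, by 4.1 kcal/mol.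

Last, we change the surroundings of the molecule. Two continuum models and two media give four entries on the board. Going from the gas phase to a conductor-like polarizable continuum model of acetonitrile at B3LYP-D3(BJ)/def2-SVP, in electronic energy, lowers the barrier, counted from the reactant at its lowest located minimum, by 5.2 kcal/mol. With the other model, going from the gas phase to the SMD (solvation model based on density) continuum model of acetonitrile at B3LYP-D3(BJ)/def2-SVP, in electronic energy, lowers the barrier, counted from the reactant at its lowest located minimum, by 6.7 kcal/mol. The other medium comes next. Going from the gas phase to a conductor-like polarizable continuum model of toluene at B3LYP-D3(BJ)/def2-SVP, in electronic energy, lowers the barrier, counted from the reactant at its lowest located minimum, by 3.0 kcal/mol. With its second model, going from the gas phase to the SMD (solvation model based on density) continuum model of toluene at B3LYP-D3(BJ)/def2-SVP, in electronic energy, lowers the barrier, counted from the reactant at its lowest located minimum, by 3.0 kcal/mol.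

Where does the step lead once the ring has closed? The path ends with a reaction energy in electronic energy between the minima at the two ends of the path at B3LYP-D3(BJ)/def2-SVP in the gas phase that comes to -4.3 kcal/mol. The calculation gives a reaction energy in electronic energy between the minima at the two ends of the path at ωB97M-V/def2-TZVP//B3LYP-D3(BJ)/def2-SVP in the gas phase that comes to -4.7 kcal/mol.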